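How high is the barrier for the change we have drawn on the board, `c1(n[c:9]([nH:1]c2ccc(cc12)-c1c[nH]nc1)=[O:7])-c1ccccc1.[OH2:4]>>n1c(-c2ccccc2)c2c([n:1][c:9]1[OH:7])ccc(c2)-c1cn[nH]c1.[OH2:4]`?

The drawing shows a proton shift from a nitrogen to the oxygen of the carbonyl group beside it, with water carrying the proton.

Let us read the left side. N1 stands in a six-membered ring and bears H1. Its neighbour C9 carries O7 as a carbonyl oxygen, and the other ring neighbour of C9 is a second nitrogen, which is bonded to the ring carbon bearing the phenyl group. On its other side, N1 is bonded to a carbon of the fused benzene ring. The water brings O4 with H4 on it. On the right, O7 bears the former H4, N1 bears no hydrogen, and O4 has taken H1. So two bonds form, O7-H4 and H1-O4, and two break, N1-H1 and H4-O4.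

The drawing leaves the saddle point open. How long is each of these four bonds there? Which hydrogen stands closer to the oxygen that receives it?

For the bonds that break, we write up N1-H1 at 1.02 Å at the reactant end and H4-O4 at 0.98 Å in the path's first minimum. Next to them we put N1-H1 at 1.25 Å in the transition structure and H4-O4 at 1.25 Å at the transition state. For the bonds that form, we write up O7-H4 at 0.98 Å at the product end and H1-O4 at 0.98 Å at the path's end. At the transition state, H1-O4 at the transition state, 1.25 Å, is longer than O7-H4, 1.19 Å.

Wiberg bond orders stem from GFN2-xTB. How much bonding does each hydrogen share with its two neighbours? Around H1 we find an N1-H1 bond order of 0.45 at the saddle point and an H1-O4 bond order of 0.43. Around H4 we find an H4-O4 bond order of 0.40 and an O7-H4 bond order of 0.44. And what has become of the carbonyl group? C9 and O7 share an O7-C9 bond order of 1.35.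

Now to our opening question. The scale is gas-phase free energy (low modes after Grimme, 1 atm and 298 K), from the two partners' complex. OrbMol v2 (a neural network potential) supplied both energies and geometries. The potential imitates ωB97M-V with def2-TZVPD. A small network taught on like steps at the potential's target DFT level adjusted the electronic energies and left the geometries unchanged. For this step we have a barrier of 14.4 kcal/mol. Where does the step come out? We are left with an energy of reaction of 2.9 kcal/mol between the two end minima, where the products remain together as one complex. The start is one located arrangement of the partners, in one conformer, which need not be the lowest. The thermal terms stem from the potential without the correction.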